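Two bonds have to be made in `[N-:7]=[N+:6]=[O:3].CO/[CH:2]=[CH:5]/C>>CO[C@H:2]1[N:7]=[N:6][O:3][C@@H:5]1C`: O3-C5 and N7-C2. In the drawn product C5-C2 drops to a single bond, and O3-N6 drops to a single bond as well; the drawing marks no bond as broken outright. The methoxy group stands on C2 and the methyl group on C5. The product ring has five atoms: C2, N7, N6, O3 and C5. The formal charges that N6 and N7 carry on the left are gone on the right. The step drawn here, read from left to right, is a 1,3-dipolar cycloaddition of nitrous oxide to an alkene.

At the saddle point the reacting atoms form a ring of five atoms. This saddle point and the minima on both sides were optimised at B3LYP-D3(BJ)/def2-SVP, and every other level here is a single point on those geometries. A barrier quoted for this step is a barrier at some level. What does a change of level do to the barrier of this saddle point? Which way does each shift run, and by how much? And what does the reaction energy come to at each of these levels?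

Here the level is B3LYP-D3(BJ)/def2-SVP in the gas phase, energies are told in electronic energy and a barrier is measured from the separated molecules, save where something else is named. Against that reference stand three single-point levels, two of them sharing a functional. For the first of the pair, from B3LYP-D3(BJ)/def2-SVP to M06-2X/6-311+G(d,p)//B3LYP-D3(BJ)/def2-SVP the barrier, counted from the separated molecules, rises by 4.8 kcal/mol; both barriers are in electronic energy in the gas phase. For the second, from B3LYP-D3(BJ)/def2-SVP to M06-2X/def2-TZVP//B3LYP-D3(BJ)/def2-SVP the barrier, counted from the separated molecules, rises by 8.7 kcal/mol; both barriers are in electronic energy in the gas phase. The third level carries another functional, and from B3LYP-D3(BJ)/def2-SVP to ωB97M-V/def2-TZVP//B3LYP-D3(BJ)/def2-SVP the barrier, counted from the separated molecules, rises by 5.5 kcal/mol; both barriers are in electronic energy in the gas phase.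

With the shifts told, the barriers themselves can be set down in the same order of levels. With the saddle point and the minima on both sides kept as optimised at B3LYP-D3(BJ)/def2-SVP, the barrier in electronic energy above the separated molecules in the gas phase comes to 25.6 kcal/mol at B3LYP-D3(BJ)/def2-SVP, 30.4 kcal/mol at M06-2X/6-311+G(d,p), 34.3 kcal/mol at M06-2X/def2-TZVP and 31.1 kcal/mol at ωB97M-V/def2-TZVP.

The remaining question concerns the two ends of the step, the separated molecules and the ring. The calculation assigns the step a -6.9 kcal/mol reaction energy in electronic energy between the separate, relaxed molecules of the two sides at B3LYP-D3(BJ)/def2-SVP in the gas phase. Next comes a -13.3 kcal/mol reaction energy in electronic energy between the separate, relaxed molecules of the two sides at M06-2X/6-311+G(d,p)//B3LYP-D3(BJ)/def2-SVP in the gas phase. The same two ends then give a -9.7 kcal/mol reaction energy in electronic energy between the separate, relaxed molecules of the two sides at M06-2X/def2-TZVP//B3LYP-D3(BJ)/def2-SVP in the gas phase. The series closes with a -12.5 kcal/mol reaction energy in electronic energy between the separate, relaxed molecules of the two sides at ωB97M-V/def2-TZVP//B3LYP-D3(BJ)/def2-SVP in the gas phase.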